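`COC(=O)[N-:1]/[N+:5](C)=[N:6]/C.CC[C:8]#[CH:3]>>CC[C:8]1=[CH:3][N:6](C)[N:5](C)[N:1]1C(=O)OC`

`C/[N:6]=[N+:5](\C)[N-:1]C(=O)C(F)(F)F.CC[C:8]#[CH:3]>>CC[C:8]1=[CH:3][N:6](C)[N:5](C)[N:1]1C(=O)C(F)(F)F`

Each of the two reactions drawn here, read from left to right, is a 1,3-dipolar cycloaddition of an azimine to an alkyne.

The methoxycarbonyl member and the trifluoroacetyl member share the same alkyne and the same three-nitrogen chain. The alkyne has a terminal carbon, C3, which bears a hydrogen, and an inner carbon, C8, which bears an ethyl group. In the azimine, the central nitrogen N5 carries a methyl group and the formal positive charge. N6 is joined to N5 by a double bond and also carries a methyl group, while N1 is joined to N5 by a single bond and carries the formal negative charge.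

The two ends of the chain add across the alkyne in the same way in each member. N6-C3 forms at one end, and N1-C8 forms at the other. No bond is drawn as breaking. N6-N5 drops to a single bond, and C3-C8, drawn triple in the alkyne, is drawn double in the product.

The one group that is changed sits on N1, directly on an atom that gains a bond. In the methoxycarbonyl member, N1 bears a methoxycarbonyl group; in the trifluoroacetyl member, it bears a trifluoroacetyl group. Each group is attached to N1 through its carbonyl carbon.

Each product is a neutral ring of five atoms, running N1, N5, N6, C3, C8. It keeps the methyl groups on N5 and N6, the ethyl group on C8, the hydrogen on C3 and the varied group on N1.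

No structure is optimised anew in the solvent model: the geometries are the gas-phase ones; at 1.0 kcal/mol or less a gap counts as too close to call; either member's barrier starts from the separated molecules; the kind of energy and the level stay the same throughout: electronic energy, at B3LYP-D3(BJ)/def2-SVP.

The methoxycarbonyl member's barrier stands at 5.5 kcal/mol and the trifluoroacetyl member's at 5.4 kcal/mol in the gas phase, a gap of 0.1 kcal/mol: too close to call.

The barriers in a conductor-like polarizable continuum model of acetonitrile are 9.4 kcal/mol for the methoxycarbonyl member and 11.0 kcal/mol for the trifluoroacetyl member, a gap of 1.6 kcal/mol with the methoxycarbonyl member as the lower.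

Set against the gas phase, the conductor-like model of acetonitrile moves the methoxycarbonyl member's barrier by +3.9 kcal/mol and the trifluoroacetyl member's by +5.6 kcal/mol; the trifluoroacetyl member's barrier less the methoxycarbonyl member's makes a gap of -0.1 kcal/mol before the change and of +1.6 kcal/mol after, a move of 1.7 kcal/mol.

Over 354 counted pairs, made of 297 reactions of this class, 3.7 kcal/mol is the median size of a barrier's move and 1.1 kcal/mol that of a gap's; eight of ten gaps move by 2.1 kcal/mol or less; taken over the 213 pairs whose gap is called in the gas phase: the same order in the conductor-like model of acetonitrile in 173, the other order in 2, too close to call in 38; this pair is one of those counted.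

If a further pair of this class is in question, the gap in the conductor-like model of acetonitrile is usually found within 2.1 kcal/mol of the gap in the gas phase; the barriers themselves move at least twice as far: 3.7 kcal/mol in the median against 1.1 kcal/mol; these numbers leave aside how near the continuum model comes to the truth.

Here the gap moves by 1.7 kcal/mol, which is within the allowance of 2.1 kcal/mol; in the gas phase the two are too close to call; in the conductor-like model of acetonitrile the methoxycarbonyl member has the lower barrier.

How often such an estimate holds was counted on some computed cases of the class; for further cases it may hold less often.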